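The bonds that have to break in `O=[C:5]1[CH2:9][CH:2]=[CH:1][C@H:6](c2ccco2)[O:7]1>>O=[C:5]=[O:7].c1coc(/[CH:6]=[CH:1]/[CH:2]=[CH2:9])c1` are C9-C5 and C6-O7. The step drawn here, read from left to right, is a retro-hetero-Diels-Alder loss of carbon dioxide from a 3,6-dihydro-2-pyranone to a diene. The reactant `O=[C:5]1[CH2:9][CH:2]=[CH:1][C@H:6](c2ccco2)[O:7]1` is a six-membered ring of O7, C5, C9, C2, C1 and C6, with an ester linkage between C5 and O7. C5 is the carbonyl carbon: it carries the unlabelled oxygen as well as O7, and its third neighbour is the methylene carbon C9. C2 and C1 are joined by the one carbon-carbon double bond of the ring. C6 is the drawn stereocentre, and it holds one hydrogen and a furan ring, attached through the carbon next to the furan oxygen. On the product side stand two separate molecules. One is `O=[C:5]=[O:7]`, in which C5 is bonded to its two oxygens, O7 and the unlabelled one. The other is the diene `[CH2:9]=[CH:2]/[CH:1]=[CH:6]/c1ccco1`, an open chain running C6, C1, C2, C9, with the furan ring on C6 and a methylene end at C9. No pair of atoms unbonded in the reactant is bonded on the product side. C9-C2 rises to a double bond, C1-C6 rises to a double bond, and C2-C1 drops to a single bond. O7-C5 rises to a double bond. The C1-C6 double bond is drawn trans, and C6 is no longer a stereocentre. All energies are electronic energies in the gas phase; by reaction energy is meant the difference between the separate, relaxed molecules of the two sides; both levels are run on one set of geometries, from B3LYP-D3(BJ)/def2-SVP. From B3LYP/def2-SVP to B3LYP-D3(BJ)/def2-SVP this step's reaction energy goes from -11.7 kcal/mol to -6.0 kcal/mol: a shift of +5.7 kcal/mol. Among the 492 steps counted for this class, shifts run from +3.6 kcal/mol to +5.9 kcal/mol in eight cases of ten, with a median of +4.3 kcal/mol; this step is among those counted and lies inside that span. On a further step of the class, add 4.3 kcal/mol to the value at B3LYP/def2-SVP, and the result estimates that step's reaction energy at B3LYP-D3(BJ)/def2-SVP, with a margin of 1.6 kcal/mol (how far that span reaches from its median); the margin tells how well the one level can stand in for the other in this class, not how accurate either is. Worked on this step, -11.7 kcal/mol plus 4.3 kcal/mol makes -7.4 kcal/mol; the value computed at B3LYP-D3(BJ)/def2-SVP is -6.0 kcal/mol; the difference, 1.4 kcal/mol, is inside the margin.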